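How close can somebody get to the barrier and the transition state of this shift by reading the structures alone?

That is a good thing to ask, and we can take it slowly. The forecaster in this case could see the structures, the bonds that change, the level of theory, the medium and what was being asked. It could see no number of the calculation. Start where it started, with the reaction as drawn: `CO[C@:7]([O-:8])([CH2:9]C#N)[C:4](C)=[O:3]>>CO[C:7](=[O:8])[C@:4](C)([CH2:9]C#N)[O-:3]`.

The step drawn here, read from left to right, is a 1,2-shift of a carbon group in the alkoxide adduct of an aliphatic 1,2-diketone, the migration step of the benzilic ester rearrangement.

Look at the left side first. C7 is a tetrahedral carbon with four different partners: a methoxy group, the oxygen O8 with its negative charge, the methylene carbon C9 that carries the cyano group, and C4. C4 is a carbonyl carbon, joined to a methyl group and double-bonded to O3. Now look at the right side. C7 is a carbonyl carbon that keeps its methoxy group, and C4 now bears the methyl group, C9 and O3, with the negative charge on O3. Reading across, C9-C4 forms and C7-C9 breaks. O8-C7 rises to a double bond and C4-O3 drops to a single bond.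

From here the forecaster reasoned forward. It reasoned that the alkoxide on O8 would push electrons into C7. It expected C7-C9 to break while C9 slid across to C4 and O3 took up the charge. The forecaster argued that the cyano group would stabilise partial negative charge on the moving carbon. The forecaster judged the ketone carbon C4 to be a good acceptor. It expected a strong driving force from the ester carbonyl forming at C7. The forecaster concluded that these three points should give a low barrier. The forecaster pictured C9 bridging C7 and C4 at the transition state. It expected the forming and the breaking bond to be about equal in length. It concluded that the transition state should be central.

Now we can put the calculation beside all this, one item at a time. First, a word on how energies are counted: barriers are counted from the reactant at its lowest located minimum; unless something else is named they are given in free energy (low modes after Grimme, 1 atm), in a conductor-like polarizable continuum model of water, at ωB97M-V/def2-TZVP//B3LYP-D3(BJ)/ma-def2-SVP (with p functions on hydrogen); the geometries were optimised in that medium too.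

With that settled, take the height of the step. The calculation gives a barrier of 13.5 kcal/mol in free energy (low modes after Grimme, 1 atm) above the reactant at its lowest located minimum at ωB97M-V/def2-TZVP//B3LYP-D3(BJ)/ma-def2-SVP (with p functions on hydrogen) in a conductor-like polarizable continuum model of water. The blind forecast of 12.0 kcal/mol for the barrier in free energy (low modes after Grimme, 1 atm) above the reactant at its lowest located minimum at ωB97M-V/def2-TZVP//B3LYP-D3(BJ)/ma-def2-SVP (with p functions on hydrogen) in a conductor-like polarizable continuum model of water lies 1.5 kcal/mol under the calculated value and counts as a hit.

Next comes the geometry, and it helps to have an end point for each bond before looking at the saddle point. For the new bond, the path ends with C9-C4 measuring 1.58 Å at the product end of the path. The optimised saddle point has C9-C4 measuring 2.57 Å at the transition state. The forecast of 2.15 Å for C9-C4 is 0.42 Å shorter than the calculated value.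

Turn now to the bond that breaks. The path begins with C7-C9 measuring 1.58 Å at the reactant end of the path. The saddle point then shows C7-C9 measuring 2.12 Å at the transition state. The forecast of 2.10 Å for C7-C9 is 0.02 Å shorter than the calculated value and counts as a hit. Against the forecaster's guess of about equal lengths, the forming bond is longer than the breaking bond at the transition state.

A second measure is the electronic one. The charges are IAO charges and the bond orders are of Wiberg's kind, in the IAO basis, at B3LYP-D3(BJ)/ma-def2-SVP (with p functions on hydrogen). Take the three carbons in turn, each at both places. The departing centre starts with a charge of 0.39 e on C7 at the reactant end of the path, and the saddle point has a charge of 0.44 e on C7 at the transition state. The moving carbon has a charge of -0.33 e on C9 at the reactant end of the path and a charge of -0.49 e on C9 at the transition state. The receiving carbon carries a charge of 0.38 e on C4 at the reactant end of the path and a charge of 0.37 e on C4 at the transition state.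

The bonds come next. In the saddle structure the calculation finds a bond order of 0.08 for C9-C4 and a bond order of 0.38 for C7-C9. The carbon-oxygen bonds at either end of the shift show a bond order of 1.49 for O8-C7 and a bond order of 1.74 for C4-O3.

Those orders can now be set against the ends of the path. C9-C4 has covered 9% of the way to its product bond order, and C7-C9 has covered 57% of the way to its product bond order. On average the two forming and breaking bonds stand at 33% of their change in bond order.

The remaining question is where the transition state stands along the path. The blind forecast that the transition state would be central does not hold: the transition state is early.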